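In `C[C:3](=[O:9])[NH:5][CH:4]([OH:7])[CH3:8]>>C[C:3]([OH:9])([NH:5][CH:4]=[O:7])[CH3:8]`, C8-C3 and O9-H7 have to be made, and C4-C8 and O7-H7 have to be broken. The steps of one class all share one pattern of changing bonds between the same elements; in this step a carbon-carbon bond forms, a hydrogen-oxygen bond forms, a carbon-carbon bond breaks, a hydrogen-oxygen bond breaks, a carbon-oxygen single bond becomes a double bond and a carbon-oxygen double bond becomes a single bond; the members are steps that start from one molecule, taken from two public data sets and computed anew. The class takes in which changing bonds share an atom and leaves out all else in a structure; in size the members go up to 10 non-hydrogen atoms.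

What is the reactant? It is an amide that carries a hydroxyl group on the carbon next to nitrogen. C3 is the carbonyl carbon: it bears a methyl group, a double bond to O9 and a single bond to N5. N5 bears one hydrogen and C4. C4 bears one hydrogen, the hydroxyl oxygen O7 with its H7, and the methyl carbon C8.

How do the reacting atoms stand to one another? C3 and C4 are both bonded to N5, so they stand one atom apart. O9 is bonded to C3 and O7 to C4.

What passes between them? The methyl carbon C8 passes from C4 to C3, and H7 passes from O7 to O9. C4-O7 rises to a double bond, and C3-O9 drops to a single bond.

What is new in the product? C3 now bears two methyl groups, the hydroxyl group O9-H7 and N5. C4 is now a formyl carbon, with its hydrogen, the double bond to O7 and N5.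

Electronic energies in the gas phase, barriers from the minimum at the reactant end of the path; both levels on geometries from B3LYP-D3(BJ)/def2-SVP.

-0.8 kcal/mol: by so much this step's barrier moves from M06-2X/def2-TZVP, 86.1 kcal/mol, to ωB97M-V/def2-TZVP, 85.3 kcal/mol. For that change the class's median is +0.4 kcal/mol over 178 steps computed alike; eight of ten lie between -0.5 kcal/mol and +2.2 kcal/mol; this step lies under the lower end of that span.

The class's median move is small, +0.4 kcal/mol, so it is the allowance that counts; the barrier at ωB97M-V/def2-TZVP of a next step computed alike is estimated by its barrier at M06-2X/def2-TZVP with the class's median added, give or take 1.8 kcal/mol: in the class itself that held for eight of ten or more of the steps. This step's own barriers, 86.1 kcal/mol at M06-2X/def2-TZVP and 85.3 kcal/mol at ωB97M-V/def2-TZVP, differ by 0.8 kcal/mol; the sum with the median, 86.5 kcal/mol, is 1.2 kcal/mol off, within the allowance; here the barrier at M06-2X/def2-TZVP taken as it is lies nearer than the sum; that allowance is the span's longer side from the median: a step can lie beyond the end nearer the median and within the allowance. This step is itself among the 178 steps counted.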